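The bonds to be made and broken stand on the labelled reaction `CCC[C:5]([CH:7]=[O:8])=[C:4](C)[CH3:9]>>CCC/[C:5](=[CH:7]/[OH:8])[C:4](C)=[CH2:9]`: H9-O8 forms and H9-C9 breaks. As drawn, from left to right, this step is a [1,5] sigmatropic shift of hydrogen from a methyl group, cis to the carbonyl group, to the oxygen of an enone or enal, giving a dienol. The reactant is an aldehyde: C7 carries one hydrogen and a double bond to O8, and it is joined to C5. C5 bears a propyl chain and a double bond to C4. C4 bears two methyl groups, an unlabelled one and C9, the carbon that holds H9. Along the chain of atoms from C9 to O8, C9-C4 rises to a double bond and C5-C7 rises to a double bond, while C4-C5 drops to a single bond and C7-O8 drops to a single bond. New in the product are a hydroxyl group, O8 with the former H9, on C7 and a methylene end, C9, on C4. On geometries from B3LYP-D3(BJ)/def2-SVP throughout: electronic energies in the gas phase, with barriers from the reactant at its lowest located minimum. The barrier of this step: 26.7 kcal/mol at B3LYP-D3(BJ)/def2-SVP; 29.6 kcal/mol at ωB97M-V/def2-TZVP; the move, +2.9 kcal/mol. Computed alike, 225 steps of its class show a median move of +2.9 kcal/mol; eight of ten of those steps lie between +2.1 kcal/mol and +3.7 kcal/mol: this step lies inside that span. What carries over to a next step computed alike is the barrier at B3LYP-D3(BJ)/def2-SVP plus the class's median, with an allowance of 0.8 kcal/mol, as an estimate of the barrier at ωB97M-V/def2-TZVP: no fewer than eight of ten counted steps lay within the allowance. This step's own barriers, 26.7 kcal/mol at B3LYP-D3(BJ)/def2-SVP and 29.6 kcal/mol at ωB97M-V/def2-TZVP, differ by 2.9 kcal/mol; the sum comes to 29.6 kcal/mol with the median, 0.0 kcal/mol away: within the allowance. This step is one of the 225 steps counted.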